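In `CC(=O)[C:5](/[CH:3]=[CH:9]\[CH:8]=[CH2:2])=[CH2:1]>>CC(=O)[C:5]1=[CH:3][CH:9]=[CH:8][CH2:2][CH2:1]1`, which bonds have to be made and broken, and between which labelled atoms? The step drawn here, read from left to right, is a 6 pi electrocyclic ring closure.

What is the starting molecule? `[CH2:2]=[CH:8]/[CH:9]=[CH:3]\[C:5](=[CH2:1])C(C)=O` is an open chain of six carbons, running C1, C5, C3, C9, C8, C2, with three drawn double bonds: C1 to C5, C3 to C9, and C8 to C2. The middle double bond is drawn with C5 and C8 on the same side of it.

What sits at these six atoms? C1 and C2 are the two methylene ends of the chain, each with two hydrogens. C3, C9 and C8 bear one hydrogen each. C5 bears no hydrogen; it carries the acetyl group, whose carbonyl carbon is bonded directly to C5.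

Which bond is new? C2-C1 forms, joining the two ends of the chain. No bond breaks outright.

Which bonds change their order? C5-C1 drops to a single bond, C9-C3 drops to a single bond, and C2-C8 drops to a single bond. C3-C5 rises to a double bond, and C8-C9 rises to a double bond.

Does anything move beyond these bonds? Every hydrogen stays on its carbon, and the acetyl group stays on C5 with its own bonds as drawn.

What stands at the end? `CC(=O)[C:5]1=[CH:3][CH:9]=[CH:8][CH2:2][CH2:1]1` is a six-membered carbon ring, with C1 and C2 as two neighbouring methylene groups in it and the acetyl group now a substituent on the ring at C5.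

Counted from the reactant at its lowest located minimum: electronic energies, gas phase, geometries from B3LYP-D3(BJ)/def2-SVP throughout.

The barrier of this step: 25.6 kcal/mol at M06-2X/def2-TZVP; 25.6 kcal/mol at ωB97M-V/def2-TZVP; the move, 0.0 kcal/mol.

Of its class 171 steps are computed alike: for them that move has a median of -0.4 kcal/mol, and eight of ten lie between -1.0 kcal/mol and +0.2 kcal/mol: this step lies inside that span.

Between M06-2X/def2-TZVP and ωB97M-V/def2-TZVP the class's median move is small, -0.4 kcal/mol: on a next step of this class computed alike it is the allowance that counts: 0.6 kcal/mol around the barrier at M06-2X/def2-TZVP with the median added, as in eight of ten or more of these steps.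

For this step the sum is 25.2 kcal/mol and the barrier at ωB97M-V/def2-TZVP 25.6 kcal/mol: 0.4 kcal/mol apart, within the allowance.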